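Stand with me at the reactant end of the path, where every bond is still as drawn. You have `O=C[c:7]1[cH:2][n:9][cH:8][nH:3]1`, a ring of five atoms. Walk round it: C7 carries the aldehyde group and is joined to C2 and to N3; N3 bears a hydrogen and is joined to C8; C8 is joined to N9; N9 closes the ring back to C2. Now look at where the path ends, `[H]/[N:3]=[C:7](\C=O)[C@@H:2]1[N:9]=[CH:8]1`. What is left of the ring? A ring of three atoms, made of C2, N9 and C8, which hangs on C7, and N3 is now an imine nitrogen on C7 that keeps its hydrogen.

Which bonds must change for that? Read them off the two drawings. C8-N3 breaks, and this opens the ring of five. C2-C8 forms, and this closes the ring of three across N9. The reacting atoms C2, C7, N3 and C8 make a ring of four atoms at the transition state.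

That leaves you with three questions. Do the two bonds change together or one after the other? Where on the path does the transition state lie? And how high is it?

Two conventions are needed to follow the path. On energies, energies are given in electronic energy at B3LYP-D3(BJ)/def2-SVP in the gas phase, unless something else is named, and a barrier is counted from the minimum at the reactant end of the path. On bonding, the bond orders are of Wiberg's kind, in the IAO basis and the charges are IAO charges.

Now start walking. Keep your eye on two distances, the one from C8 to N3 that is a bond in the drawing, and the one from C2 to C8 across the ring. The calculation gives a point close to the start: 2% into the stretch of the path in which the bonds change, the electronic energy at B3LYP-D3(BJ)/def2-SVP in the gas phase stands at 17.9 kcal/mol above the minimum at the reactant end of the path; C2-C8 is 2.12 Å long (bond order 0.02), C8-N3 is 1.50 Å long (1.16).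

What is the sequence from here on? The calculation finds that along the path C2-C8 lags behind C8-N3. You can pin this to positions on the path. On the side of the bond that opens, C8-N3 reaches half of its change at 47% of the stretch of the path in which the bonds change. On the side of the bond that closes, C2-C8 reaches half of its change at 67% of that stretch.

Where is the top? According to the calculation, the transition state lies at 66% of that stretch. How do the two bonds stand there? At that place C8-N3 is further along than C2-C8 at the transition state.

And the height? The calculation gives a 115.1 kcal/mol barrier in electronic energy above the minimum at the reactant end of the path at B3LYP-D3(BJ)/def2-SVP in the gas phase. A second treatment of the same geometries gives a 112.8 kcal/mol barrier in electronic energy above the minimum at the reactant end of the path at ωB97M-V/def2-TZVP//B3LYP-D3(BJ)/def2-SVP in the gas phase.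

Now go on past the top to the product end and look at the same two distances again, together with the energy that remains there. Is the ring of three closed, and has N3 let go of C8? The calculation gives this last point: 98% into the stretch of the path in which the bonds change, the electronic energy at B3LYP-D3(BJ)/def2-SVP in the gas phase stands at 85.7 kcal/mol above the minimum at the reactant end of the path; C2-C8 is 1.51 Å long (bond order 0.92), C8-N3 is 2.27 Å long (0.10).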